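Where between the closed ring and the opened product does the transition state of this step lie? The drawn structures frame the question: `N#C[C:4]1(C#N)[CH2:3][N:2]1c1cccc(C(F)(F)F)c1>>N#C[C-:4](C#N)[N+:2](c1cccc(C(F)(F)F)c1)=[CH2:3]`. As drawn, from left to right, this step is a ring opening of an aziridine to an azomethine ylide.

Take the left side. The reactant holds a three-membered ring of N2, C3 and C4. C4 carries two cyano groups, C3 is a methylene, and N2 carries a benzene ring with a trifluoromethyl group meta to the nitrogen. On the right side the ring is gone. One bond breaks, C4-C3, and the two carbons are then joined only through N2. N2-C3 rises to a double bond. N2 bears a formal positive charge, and C4, still holding both cyano groups, bears a formal negative charge.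

The drawing leaves several matters open. How long is C4-C3 at the saddle point, and how much of its bond order has gone? Has N2-C3 taken on double-bond character there? Does C4 hold any of the negative charge drawn for it on the right, and what happens at C3, the other end of the breaking bond? Then comes the cost: how high is the climb, and where does the step end?

Bond orders are Wiberg bond orders in the IAO basis and charges are IAO charges, at B3LYP-D3(BJ)/def2-SVP. Start with the breaking bond. The path begins with C4-C3 measuring 1.52 Å at the reactant end of the path, and the saddle point has C4-C3 measuring 2.01 Å at the transition state. In that structure the calculation finds C4-C3 with a bond order of 0.51, alongside N2-C3 with a bond order of 1.23. C4-C3 has made 58% of its change in bond order. As for the place between ring and product, this is a central transition state. The path runs in one stage.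

Now the charges on the two carbons of the breaking bond. The computed structures place a charge of 0.05 e on C4 at the reactant end of the path and a charge of -0.04 e on C4 at the transition state. The methylene end has a charge of -0.12 e on C3 at the reactant end of the path and a charge of -0.10 e on C3 at the transition state.

That leaves the energy of the step. Energies are given in electronic energy at ωB97M-V/def2-TZVP//B3LYP-D3(BJ)/def2-SVP in the gas phase, unless something else is named, and a barrier is counted from the reactant at its lowest located minimum. The calculation gives the opening a barrier of 33.1 kcal/mol in electronic energy above the reactant at its lowest located minimum at ωB97M-V/def2-TZVP//B3LYP-D3(BJ)/def2-SVP in the gas phase. The step ends with a reaction energy in electronic energy between the separate, relaxed molecules of the two sides at ωB97M-V/def2-TZVP//B3LYP-D3(BJ)/def2-SVP in the gas phase that comes to 7.9 kcal/mol.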